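The open-chain reactant of `C/[C:3](N)=[N:8]/N[C:2](=O)[OH:6]>>C[C@:3](N)([N:8]1N[C:2]1=O)[OH:6]` carries a methyl group and an amino group on C3, which is doubly bonded to N8; N8 is joined through a second nitrogen, one that bears a hydrogen, to C2, the carbon of a carbamic acid group that holds a carbonyl oxygen and the hydroxyl oxygen O6. The steps classed with this one are steps that start from one molecule, taken from a public data set and computed anew; they share one pattern of bonds with it: a carbon-nitrogen bond forms, a carbon-oxygen bond forms, a carbon-oxygen bond breaks and a carbon-nitrogen double bond becomes a single bond. In the steps of one class the same bonds change and the same ones share an atom; the members have at most 9 non-hydrogen atoms. Along the chain of the reactant, C2 lies two bonds from N8, and O6 lies four bonds from C3. The hydroxyl group changes carbon: C2-O6 breaks and C3-O6 forms, so O6 passes with its hydrogen from C2 to C3. In the same step, C2-N8 forms and C3-N8 drops to a single bond. The reacting atoms C2, N8, C3 and O6 form a ring of four atoms at the saddle point. The product `C[C@@:3](N)([OH:6])[N:8]1N[C:2]1=O` holds a new ring of three atoms, made up of C2, N8 and the second nitrogen, with the carbonyl group at C2 as a member of that ring. C3 now bears the hydroxyl group beside its methyl and amino groups and N8, and it is drawn as a stereocentre. The geometries come from B3LYP-D3(BJ)/def2-SVP; the barriers, electronic energies in the gas phase, count from the minimum at the reactant end of the path. 85.4 kcal/mol at M06-2X/def2-TZVP, 82.2 kcal/mol at ωB97M-V/def2-TZVP: this step's barrier moves by -3.2 kcal/mol between the two. The class's own record, 74 steps computed alike: a median move of -2.6 kcal/mol, eight of ten from -3.7 kcal/mol to -1.8 kcal/mol: this step lies inside that span. Take the barrier at M06-2X/def2-TZVP of a next step computed alike and add the median of its class; the barrier at ωB97M-V/def2-TZVP should lie within 1.1 kcal/mol of that: eight of ten or more of the counted steps lay inside. Two distances for this step: 3.2 kcal/mol between its barriers at M06-2X/def2-TZVP and at ωB97M-V/def2-TZVP as they stand, 0.6 kcal/mol once the median is added (82.8 kcal/mol): the latter is within the allowance. This step belongs to the 74 steps counted.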